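`CN(C)C(=O)[C:4]1=[CH:1][C@@H:5](C)[S:7](=O)(=O)[CH2:3]1`

A: Look at the ring first. S7 carries two oxygens and stands between C5, which bears a methyl group, and the methylene C3. The dimethylamide group stands on C4, which is bonded to C3 and double-bonded to C1.

B: Write out the step.

A: From left to right: `CN(C)C(=O)[C:4]1=[CH:1][C@@H:5](C)[S:7](=O)(=O)[CH2:3]1>>CN(C)C(=O)[C:4](/[CH:1]=[CH:5]/C)=[CH2:3].O=[S:7]=O`.

B: What kind of step is that?

A: As drawn, from left to right, this step is a cheletropic loss of sulfur dioxide from a 3-sulfolene to a diene.

B: And the bonds?

A: C5-S7 and C3-S7 break, and S7 leaves with its two oxygens. C5-C1 and C4-C3 each rise to a double bond, while C1-C4 drops to a single bond.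

B: What would one expect from the structures alone?

A: The forecaster pictured one transition state with no charged or radical intermediate. The forecaster judged that neither the methyl group nor the dimethylamide group would open an ionic pathway. The forecaster reasoned that two strong bonds to sulfur must stretch before the diene conjugation and the sulfur-oxygen bonding repay them. It expected a barrier set by that stretching.

B: And the energy of the whole step?

A: On the electronic surface it should be uphill. The forecaster argued that the loss of two carbon-sulfur bonds would be only partly repaid by the new conjugation and the relaxed sulfur dioxide.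

B: How high is the climb, then?

A: Energies are given in electronic energy at ωB97M-V/def2-TZVP//B3LYP-D3(BJ)/def2-SVP in the gas phase, unless something else is named, and a barrier is counted from the reactant at its lowest located minimum. The calculation gives the step a barrier of 32.4 kcal/mol in electronic energy above the reactant at its lowest located minimum at ωB97M-V/def2-TZVP//B3LYP-D3(BJ)/def2-SVP in the gas phase. The blind forecast of 34.0 kcal/mol for the barrier in electronic energy above the reactant at its lowest located minimum at ωB97M-V/def2-TZVP//B3LYP-D3(BJ)/def2-SVP in the gas phase came out 1.6 kcal/mol too high, which counts as a hit.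

B: What enters beyond the bare electronic energy?

A: Zero-point energy is the vibrational energy that a molecule retains even in its lowest vibrational state. Going from electronic energy to electronic energy with zero-point energy at B3LYP-D3(BJ)/def2-SVP in the gas phase lowers the barrier, counted from the reactant at its lowest located minimum, by 2.1 kcal/mol. That leaves the step with a barrier of 30.3 kcal/mol in electronic energy with zero-point energy above the reactant at its lowest located minimum at ωB97M-V/def2-TZVP//B3LYP-D3(BJ)/def2-SVP in the gas phase.

B: Enthalpy next?

A: Enthalpy brings a barrier of 30.7 kcal/mol in enthalpy above the reactant at its lowest located minimum at ωB97M-V/def2-TZVP//B3LYP-D3(BJ)/def2-SVP in the gas phase.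

B: And free energy?

A: Going from electronic energy to free energy (harmonic, 1 atm) at B3LYP-D3(BJ)/def2-SVP in the gas phase lowers the barrier, counted from the reactant at its lowest located minimum, by 2.9 kcal/mol. The harmonic treatment gives a barrier of 29.5 kcal/mol in free energy (harmonic, 1 atm) above the reactant at its lowest located minimum at ωB97M-V/def2-TZVP//B3LYP-D3(BJ)/def2-SVP in the gas phase.

B: What about the low modes?

A: The treatment after Grimme gives a barrier of 29.6 kcal/mol in free energy (low modes after Grimme, 1 atm) above the reactant at its lowest located minimum at ωB97M-V/def2-TZVP//B3LYP-D3(BJ)/def2-SVP in the gas phase.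

B: Then the standard state.

A: Its turn brings a barrier of 29.5 kcal/mol in free energy (harmonic, 1 M) above the reactant at its lowest located minimum at ωB97M-V/def2-TZVP//B3LYP-D3(BJ)/def2-SVP in the gas phase and a barrier of 29.6 kcal/mol in free energy (low modes after Grimme, 1 M) above the reactant at its lowest located minimum at ωB97M-V/def2-TZVP//B3LYP-D3(BJ)/def2-SVP in the gas phase.

B: Where else can the count start?

A: The path has a starting point of its own, and from there the step shows a barrier of 32.4 kcal/mol in electronic energy above the minimum at the reactant end of the path at ωB97M-V/def2-TZVP//B3LYP-D3(BJ)/def2-SVP in the gas phase.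

B: Where does the step lead?

A: The path shows a reaction energy in electronic energy between the minima at the two ends of the path at B3LYP-D3(BJ)/def2-SVP in the gas phase that comes to 3.7 kcal/mol. It also shows a reaction energy in electronic energy between the minima at the two ends of the path at ωB97M-V/def2-TZVP//B3LYP-D3(BJ)/def2-SVP in the gas phase that comes to 16.2 kcal/mol. The two sides show a reaction energy in electronic energy between the separate, relaxed molecules of the two sides at ωB97M-V/def2-TZVP//B3LYP-D3(BJ)/def2-SVP in the gas phase that comes to 17.6 kcal/mol. The blind forecast of 12.0 kcal/mol for the reaction energy in electronic energy between the separate, relaxed molecules of the two sides at ωB97M-V/def2-TZVP//B3LYP-D3(BJ)/def2-SVP in the gas phase came out 5.6 kcal/mol too low.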